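`C[C:5](=[CH2:8])[CH-:3][N+:7](C(F)F)=[CH2:6]`

A: Start with the left side. C6 and C8 are both methylene ends, each with two hydrogens. C6 is double-bonded to N7, which carries the formal positive charge and the difluoromethyl group. C8 is double-bonded to C5, which carries a methyl group. Between N7 and C5 stands C3, a single CH bearing the formal negative charge.

B: So the two methylene ends are linked through C5, C3 and N7. What does the right side look like?

A: The step as drawn is `C[C:5](=[CH2:8])[CH-:3][N+:7](C(F)F)=[CH2:6]>>C[C:5]1=[CH:3][N:7](C(F)F)[CH2:6][CH2:8]1`. The drawn product holds a five-membered ring and no formal charges.

B: Which bonds must change?

A: C6-C8 is the new bond. C3-C5 rises to a double bond. N7-C6 drops to a single bond. C5-C8 drops to a single bond.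

B: Then the ring atoms are C3, C5, C8, C6 and N7, and the methyl and difluoromethyl groups stay outside the ring?

A: Yes, the methyl group stays on C5 and the difluoromethyl group stays on N7 on both sides. As drawn, from left to right, this step is a 1,5-electrocyclisation of a C-vinyl azomethine ylide.

B: What are we measuring it with?

A: The setting, unless another is named: electronic energy, B3LYP-D3(BJ)/def2-SVP, the gas phase; a barrier is measured from the minimum at the reactant end of the path. Bond orders are Wiberg bond orders in the IAO basis.

B: The atoms to watch are C6 and C8. What separates them at the start of the stretch in which the bonds change?

A: The point at 1% of the stretch of the path in which the bonds change has an electronic energy at B3LYP-D3(BJ)/def2-SVP in the gas phase of 3.7 kcal/mol above the minimum at the reactant end of the path, with 2.95 Å for C6-C8 (bond order 0.22).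

B: How high is the barrier on this path?

A: The climb comes out as a 7.7 kcal/mol barrier in electronic energy above the minimum at the reactant end of the path at B3LYP-D3(BJ)/def2-SVP in the gas phase. Beside it stands a 6.8 kcal/mol barrier in electronic energy above the minimum at the reactant end of the path at ωB97M-V/def2-TZVP//B3LYP-D3(BJ)/def2-SVP in the gas phase.

B: Where does the transition state lie?

A: The transition state is reached at 36% of the stretch of the path in which the bonds change.

B: And how far has C6-C8 come at that transition state?

A: At the transition state the forming bond stands at 29% of its change in bond order; under 40% counts as early and over 60% as late, so it is early; the per cent of the stretch measures something else, the place on the way. The path has a single stage.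

B: At what place in the stretch is C6-C8 half changed?

A: C6-C8 is half changed at 51% of the stretch of the path in which the bonds change.

B: What stands between C6 and C8 near the close of the stretch?

A: The point at 97% of the stretch of the path in which the bonds change has an electronic energy at B3LYP-D3(BJ)/def2-SVP in the gas phase of 32.7 kcal/mol below the minimum at the reactant end of the path, with 1.76 Å for C6-C8 (bond order 0.96). The path goes on beyond the point at 97% of that stretch: the energy there is still 15.7 kcal/mol above the minimum at the product end of the path. The step has a reaction energy of -48.4 kcal/mol in electronic energy between the minima at the two ends of the path at B3LYP-D3(BJ)/def2-SVP in the gas phase.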